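Look at the open chain with me, `C[C:4](C)=[C:5](N)[CH:1]=[O:2]`, and begin where the forecaster began. The forecaster pictured a chain of four reacting atoms folding up until its two ends meet. The ends are O2 and C4. C4 carries two methyl groups, C5 carries the amino group, and C1 is the aldehyde carbon.

What has to happen on paper? C4-O2 forms, and that is the only new bond. C5-C4 drops to a single bond, C5-C1 rises to a double bond, and C1-O2 drops to a single bond. The result is `C[C:4]1(C)[O:2][CH:1]=[C:5]1N`, a ring of four atoms.

Now the reasoning behind the guesses. The forecaster reasoned that the amino group and the carbonyl group would stabilise the open form through their conjugation. It reasoned that closing a small ring with a double bond inside it would cost energy, so the step should run uphill. From an uphill step the forecaster inferred a transition state lying toward the product side. The forecaster argued that the ends of the chain would have to come close while the chain twists out of conjugation, and it expected a high climb from that. On the same grounds it guessed a length for the new bond at the saddle point.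

So what does the calculation give? Start with geometry. The saddle point shows a C4-O2 distance of 2.05 Å at the transition state, and the closed ring ends with a C4-O2 distance of 1.48 Å at the product end of the path. How much of a bond is that? A word on definitions: the bond orders are of Wiberg's kind, in the IAO basis and the charges are IAO charges, at B3LYP-D3(BJ)/def2-SVP. The calculation gives C4-O2 with a bond order of 0.45 at the transition state, and C4-O2 has made 46% of its change in bond order. Around the rest of the ring you find C5-C4 with a bond order of 1.13, C5-C1 with a bond order of 1.49 and C1-O2 with a bond order of 1.36. As for the course of the closure, the path runs in one stage.

And the charges on the two ends? The calculation puts 0.02 e on C4 at the reactant end of the path and -0.39 e on O2. At the top of the path it gives 0.24 e on C4 at the transition state and -0.47 e on O2.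

Now you need energies, and a convention comes with them: what follows is electronic energy at ωB97M-V/def2-TZVP on geometries from B3LYP-D3(BJ)/def2-SVP in the gas phase wherever nothing else is named, with each barrier counted from the minimum at the reactant end of the path. How high is the climb? The calculation gives a barrier of 49.7 kcal/mol in electronic energy above the minimum at the reactant end of the path at ωB97M-V/def2-TZVP//B3LYP-D3(BJ)/def2-SVP in the gas phase. Does the choice of method shift it? You can see for yourself, as on this one geometry the barrier in electronic energy above the minimum at the reactant end of the path in the gas phase comes to 51.6 kcal/mol at B3LYP-D3(BJ)/def2-SVP, 52.6 kcal/mol at M06-2X/def2-TZVP and 49.7 kcal/mol at ωB97M-V/def2-TZVP. For the closure as a whole the calculation gives a reaction energy of 21.3 kcal/mol in electronic energy between the minima at the two ends of the path at ωB97M-V/def2-TZVP//B3LYP-D3(BJ)/def2-SVP in the gas phase.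

That leaves the three guesses, one at a time. On the length of the new bond: the blind forecast of 2.00 Å for C4-O2 at the transition state came out 0.05 Å too short, which counts as a hit. On where the saddle point lies along the path: the blind forecast that the transition state would be late does not hold: the transition state is central. On the height of the climb: the blind forecast of 38.0 kcal/mol for the barrier in electronic energy above the minimum at the reactant end of the path at ωB97M-V/def2-TZVP//B3LYP-D3(BJ)/def2-SVP in the gas phase came out 11.7 kcal/mol too low.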